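Bonds to break in `FC(F)(F)[C:6]1=[C:8](C(F)(F)F)[C@@:2]2(c3ccoc3)O[C@@H:5]1[CH:1]=[CH:7]2>>FC(F)(F)[C:6]#[C:8]C(F)(F)F.c1cc(-[c:2]2o[cH:5][cH:1][cH:7]2)co1`: C2-C8 and C5-C6, and none to form between atoms that were apart.

Notes for later, starting from the left side. The reactant `FC(F)(F)[C:6]1=[C:8](C(F)(F)F)[C@:2]2(c3ccoc3)[CH:7]=[CH:1][C@H:5]1O2` is a bicycle: a six-membered carbon ring made of C2, C8, C6, C5, C1 and C7, with one oxygen bridging C2 and C5. Those two are the bridgeheads. C2 has no hydrogen: its four neighbours are the bridging oxygen, C7, C8 and a furan ring attached through one of its carbons. C5 has the same ring neighbours in mirror fashion, C6, C1 and the oxygen, with a hydrogen where C2 has the furan ring. The bicycle holds two carbon-carbon double bonds. C6-C8 carries a trifluoromethyl group at each end, and C7-C1 carries a hydrogen at each end.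

Now cut the two bonds. C6 and C8 leave as a two-carbon unit with their trifluoromethyl groups, and each has lost one bond to the bicycle, so C6-C8 rises to a triple bond. That gives the alkyne `FC(F)(F)C#CC(F)(F)F`. Left behind are C2, C7, C1, C5 and the oxygen, a five-membered ring. In it C2-C7 rises to a double bond, C1-C5 rises to a double bond, and C7-C1 drops to a single bond. The ring is now a furan, and the furan ring on C2 stays attached, which gives the bifuran `[cH:1]1[cH:5]o[c:2](-c2ccoc2)[cH:7]1`. The oxygen keeps both its bonds, to C2 and to C5, and becomes the oxygen of the new ring. One molecule goes in, two come out, and nothing on either side bears a formal charge.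

How high is the barrier to this split?

Energies are electronic, at B3LYP-D3(BJ)/def2-SVP; the barrier is counted from the minimum at the reactant end of the path; each number in a solvent rests on single points at the gas-phase geometries and is set against the gas phase; 0.5 kcal/mol or less counts as about the same. The calculation gives the split a barrier of 28.3 kcal/mol in the gas phase. The conductor-like model lowers the barrier by 0.1 kcal/mol in acetonitrile and lowers it by 0.1 kcal/mol in toluene: both count as about the same as in the gas phase. SMD raises the barrier by 0.1 kcal/mol in acetonitrile and leaves it unchanged to the tenth of a kcal/mol in toluene: both count as about the same as in the gas phase. The conductor-like model and SMD lie within 0.5 kcal/mol of each other in the barrier, for each solvent. By charge is meant the IAO charge. The labelled atoms are the bridgeheads C2 and C5, C6 and C8 of the double bond with the trifluoromethyl groups, and C7 and C1 of the other double bond; at them C2-C8 and C5-C6 break, C2-C7 and C1-C5 rise to double bonds, C6-C8 rises to a triple bond, and C7-C1 drops to a single bond. At the transition state the labelled atoms bear 0.12 e more charge, signs aside, than at the reactant end of the path. Take 100 steps computed alike whose labelled atoms bear over 0.10 e more charge, signs aside, at the transition state: acetonitrile in the conductor-like model lowers the barrier in 62 of them, leaves it about the same in 21 and raises it in 17; this step is among the 21 with about the same barrier; in SMD acetonitrile leaves this step's barrier about the same. On the same geometries the more reliable ωB97M-V/def2-TZVP gives this step a gas-phase barrier of 35.5 kcal/mol.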